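On seeing `C[C:6]([CH3:9])([NH2:8])C(N)[C:2](=[O:1])O` and `[H]/N=C(\C)C(N)C(C)(O)O` side by side, the forecaster thought of two events packed into one motion. A methyl group and a proton both have to change places.

The drawn structures show what must happen. The methyl carbon C9 sits on the quaternary carbon C6, which also carries the amino nitrogen N8. The bond C6-C9 breaks, and C9-C2 forms at the carboxyl carbon. The proton H8 leaves the nitrogen, meaning that N8-H8 breaks, and O1-H8 forms at the carbonyl oxygen. The amine end is drawn as an imine in the product, and C2 ends up with two hydroxyl groups and the methyl group. The whole change with its labels is `C[C:6](C(N)[C:2](O)=[O:1])([NH2:8])[CH3:9]>>[H]/[N:8]=[C:6](\C)C(N)[C:2](O)([OH:1])[CH3:9]`.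

The forecaster reasoned that the proton would have a comfortable route through a six-membered arrangement. It reasoned that the methyl group would be the hard part, since a saturated carbon would have to keep partial bonds to two atoms that are separated by a third carbon. The forecaster argued that the methyl group has neither a lone pair nor a pi system to help it across. It thought that the lone pair on nitrogen would push and that the carbonyl group would pull. Even with that help, the forecaster expected the methyl shift to set the cost and guessed a very high barrier. The forecaster judged the product to be the less stable side, and from that it expected a late transition state. In such a transition state the proton should already sit mostly on O1, with the bond to oxygen almost made and the bond to nitrogen clearly stretched.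

Now to the calculation. The reacting atoms form a ring of six atoms at the saddle point, and the path has a single stage. The geometry there shows 2.08 Å for C9-C2 and 1.66 Å for O1-H8 and 2.44 Å for C6-C9 and 1.06 Å for N8-H8 at the transition state. For the two bonds to hydrogen, the reference points are an N8-H8 distance of 1.02 Å at the reactant end of the path and an O1-H8 distance of 0.98 Å at the product end of the path.

How far has each bond come? A word on definitions: charges are IAO charges and bond orders are Wiberg bond orders in the IAO basis, at B3LYP-D3(BJ)/def2-SVP. For the bond that the methyl group gives up, C6-C9 has covered 77% of the way to its product bond order at the transition state. For the bond that it makes, C9-C2 has covered 46% of the way to its product bond order. The proton tells its own story: N8-H8 has covered 21% of the way to its product bond order, and O1-H8 has covered 17% of the way to its product bond order. As for the sequence, along the path C6-C9 changes before N8-H8, and along the path N8-H8 and O1-H8 change together. The migrating carbon carries a charge of -0.40 e on C9 at the reactant end of the path and a charge of -0.59 e on C9 at the transition state. Over all four bonds, the four forming and breaking bonds have made 40% of their change in bond order on average.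

Then the energies, with the convention stated once: the level is M06-2X/def2-TZVP//B3LYP-D3(BJ)/def2-SVP in the gas phase and the energies are given in electronic energy, unless something else is named; a barrier is counted from the minimum at the reactant end of the path. The calculation gives a barrier of 75.1 kcal/mol in electronic energy above the minimum at the reactant end of the path at M06-2X/def2-TZVP//B3LYP-D3(BJ)/def2-SVP in the gas phase. Across the whole step it gives a reaction energy of 14.5 kcal/mol in electronic energy between the minima at the two ends of the path at M06-2X/def2-TZVP//B3LYP-D3(BJ)/def2-SVP in the gas phase.

That leaves the verdicts, item by item. On the height of the barrier: the blind forecast of 72.0 kcal/mol for the barrier in electronic energy above the minimum at the reactant end of the path at M06-2X/def2-TZVP//B3LYP-D3(BJ)/def2-SVP in the gas phase came out 3.1 kcal/mol too low. On the position of the transition state: the blind forecast that the transition state would be late does not hold: this is a central transition state. On the bond from the proton to oxygen: the blind forecast of 1.12 Å for O1-H8 at the transition state came out 0.54 Å too short. On the bond from the proton to nitrogen: the forecast of 1.38 Å for N8-H8 came out 0.32 Å too long.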